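Which number is "the barrier" of this step, when one saddle point can be quoted in several ways?

Let us start with the drawing: `COC(=O)[C:8]1=[CH:3][C@H:6]2[C:10](=O)[O:7][C@@H:2]1[C:5](C)=[C:1]2C(F)(F)F>>COC(=O)[c:8]1[cH:3][cH:6][c:1](C(F)(F)F)[c:5](C)[cH:2]1.O=[C:10]=[O:7]`. A bridge of C10 and O7 ties C6 to C2. C2 is bonded to C8, which carries the ester group, and to C5, which carries the methyl group. C6 is bonded to C3 and to C1, which carries the trifluoromethyl group. As drawn, two bonds break, C6-C10 and C2-O7. C10 and O7 leave in carbon dioxide, and the ring of C8, C3, C6, C1, C5 and C2 becomes the benzene ring of the ester product.

As drawn, from left to right, this step is a retro-Diels-Alder loss of carbon dioxide from the bicyclic adduct of a 2-pyrone and an alkyne.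

The forecaster judged that this loss would need warming. It reasoned that the tension of the bridged lactone would keep the climb in check. For the overall change the forecaster reasoned that the two lost sigma bonds would be outweighed by a new carbonyl pi bond and an arene sextet. It thought that release of the bicyclic tension would add to this, so the electronic energy should fall.

Now we need one common footing: energies are given in electronic energy at ωB97M-V/def2-TZVP//B3LYP-D3(BJ)/def2-SVP in the gas phase, unless something else is named, and a barrier is counted from the reactant at its lowest located minimum. For this saddle point the calculation gives a barrier in electronic energy above the reactant at its lowest located minimum at ωB97M-V/def2-TZVP//B3LYP-D3(BJ)/def2-SVP in the gas phase that comes to 21.8 kcal/mol. As to the height of the climb, the blind forecast of 28.0 kcal/mol for the barrier in electronic energy above the reactant at its lowest located minimum at ωB97M-V/def2-TZVP//B3LYP-D3(BJ)/def2-SVP in the gas phase came out 6.2 kcal/mol too high.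

That is the bare electronic energy, and the other kinds of energy come next. With zero-point energy included, the step has a barrier in electronic energy with zero-point energy above the reactant at its lowest located minimum at ωB97M-V/def2-TZVP//B3LYP-D3(BJ)/def2-SVP in the gas phase that comes to 19.8 kcal/mol.

The enthalpy of activation is the heat content of the saddle point minus that of the reactant, with the zero-point and thermal energy of the molecular motions counted in.

For this step the enthalpy gives a barrier in enthalpy above the reactant at its lowest located minimum at ωB97M-V/def2-TZVP//B3LYP-D3(BJ)/def2-SVP in the gas phase that comes to 20.0 kcal/mol. Free energy brings in a barrier in free energy (harmonic, 1 atm) above the reactant at its lowest located minimum at ωB97M-V/def2-TZVP//B3LYP-D3(BJ)/def2-SVP in the gas phase that comes to 19.4 kcal/mol. Treating the low modes separately yields a barrier in free energy (low modes after Grimme, 1 atm) above the reactant at its lowest located minimum at ωB97M-V/def2-TZVP//B3LYP-D3(BJ)/def2-SVP in the gas phase that comes to 19.5 kcal/mol. Changing the standard state gives a barrier in free energy (harmonic, 1 M) above the reactant at its lowest located minimum at ωB97M-V/def2-TZVP//B3LYP-D3(BJ)/def2-SVP in the gas phase that comes to 19.4 kcal/mol, and with the low modes treated separately, a barrier in free energy (low modes after Grimme, 1 M) above the reactant at its lowest located minimum at ωB97M-V/def2-TZVP//B3LYP-D3(BJ)/def2-SVP in the gas phase that comes to 19.5 kcal/mol.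

Now keep the geometries and change the method. The barrier in electronic energy above the reactant at its lowest located minimum in the gas phase, always with the saddle point and the minima on both sides as optimised at B3LYP-D3(BJ)/def2-SVP, comes to 17.1 kcal/mol at B3LYP-D3(BJ)/def2-SVP, 16.6 kcal/mol at B3LYP/6-31G(d), 20.6 kcal/mol at ωB97X-D/6-311+G(d,p), 22.4 kcal/mol at ωB97X-D/def2-SVP and 21.8 kcal/mol at ωB97M-V/def2-TZVP. Taken one at a time, set against B3LYP-D3(BJ)/def2-SVP, B3LYP/6-31G(d)//B3LYP-D3(BJ)/def2-SVP moves the barrier, counted from the reactant at its lowest located minimum, by 0.5 kcal/mol, which counts as about the same, both in electronic energy in the gas phase. Next, set against B3LYP-D3(BJ)/def2-SVP, ωB97X-D/6-311+G(d,p)//B3LYP-D3(BJ)/def2-SVP raises the barrier, counted from the reactant at its lowest located minimum, by 3.5 kcal/mol, both in electronic energy in the gas phase. Finally, set against B3LYP-D3(BJ)/def2-SVP, ωB97X-D/def2-SVP//B3LYP-D3(BJ)/def2-SVP raises the barrier, counted from the reactant at its lowest located minimum, by 5.3 kcal/mol, both in electronic energy in the gas phase.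

That leaves the question of where the step leads. The path ends with a reaction energy of -45.7 kcal/mol in electronic energy between the minima at the two ends of the path at ωB97M-V/def2-TZVP//B3LYP-D3(BJ)/def2-SVP in the gas phase. Its counterpart is a reaction energy of -50.9 kcal/mol in electronic energy between the minima at the two ends of the path at B3LYP-D3(BJ)/def2-SVP in the gas phase. The separated products give a reaction energy of -42.3 kcal/mol in electronic energy between the separate, relaxed molecules of the two sides at ωB97M-V/def2-TZVP//B3LYP-D3(BJ)/def2-SVP in the gas phase. The blind forecast of -32.0 kcal/mol for the reaction energy in electronic energy between the separate, relaxed molecules of the two sides at ωB97M-V/def2-TZVP//B3LYP-D3(BJ)/def2-SVP in the gas phase came out 10.3 kcal/mol too high.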